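In `C[C:2](=[O:8])[C@H:1](c1cccnc1)[SiH:9](C)C>>C/[C:2]([O:8][SiH:9](C)C)=[CH:1]/c1cccnc1`, the bond Si9-O8 has to be made and the bond Si9-C1 has to be broken. The step drawn here, read from left to right, is a 1,3-shift of a silyl group from carbon to oxygen. The reactant, `C[C:2](=[O:8])[C@H:1](c1cccnc1)[SiH:9](C)C`, is a ketone: the carbonyl carbon C2 carries a methyl group, a double bond to O8 and a single bond to C1. C1 is the carbon next to the carbonyl group, and it is drawn as a stereocentre with a defined configuration. Its four substituents are C2, a hydrogen atom, a pyridine ring and the silicon atom Si9. The pyridine ring is joined to C1 through a ring carbon with one carbon between it and the ring nitrogen, and that nitrogen stands outside the bonds that change. Si9 carries two methyl groups and one hydrogen atom beside its bond to C1, and these three substituents stay on silicon in the drawn change. O8 is bonded to C2 alone in the reactant. Two other bonds change their order: C1-C2 rises to a double bond and C2-O8 drops to a single bond. The product, `C/[C:2](=[CH:1]/c1cccnc1)[O:8][SiH:9](C)C`, is a silyl enol ether in which O8 links C2 to silicon, while C1 bears only its hydrogen atom and the pyridine ring beside the new double bond. C1 is no longer a stereocentre, and the double bond is drawn with the methyl group and the pyridine ring on opposite sides. Reactant and product are neutral isomers. Gas phase, electronic energies, barriers from the reactant at its lowest located minimum; the geometries come from B3LYP-D3(BJ)/def2-SVP. -0.4 kcal/mol: by so much this step's barrier moves from M06-2X/def2-TZVP, 32.7 kcal/mol, to ωB97M-V/def2-TZVP, 32.3 kcal/mol. In its class, 83 steps computed alike, the same change comes to -0.6 kcal/mol in the median and to between -0.9 kcal/mol and -0.4 kcal/mol in eight of ten: this step lies at the upper edge of that span. A next step of this class computed alike: its barrier at M06-2X/def2-TZVP plus the class's median, give or take 0.3 kcal/mol, is what to expect at ωB97M-V/def2-TZVP: it held in eight of ten or more of these steps. On this step itself 32.7 kcal/mol with the median added gives 32.1 kcal/mol, 0.2 kcal/mol from the 32.3 kcal/mol at ωB97M-V/def2-TZVP: within that allowance; with nothing added the two barriers lie 0.4 kcal/mol apart; this step is one of the 83 steps counted.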